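Bonds first: in `N#Cc1ccc(-c2ccc[c:5]([N+:6]#[C-:3])c2)cc1>>N#Cc1ccc(-c2ccc[c:5]([C:3]#[N:6])c2)cc1` the bond C5-C3 forms and the bond C5-N6 breaks. One bond is made, one bond is broken, and nothing else carries a label of change.

What is joined to what at the start? The reactant `[C-:3]#[N+:6][c:5]1cccc(-c2ccc(C#N)cc2)c1` is an isocyanide. The ring carbon C5 carries N6, and N6 carries the terminal carbon C3, with a triple bond drawn between these two. N6 bears a formal plus charge and C3 a formal minus charge. The chain therefore reads ring carbon C5, then N6, then C3.

What is joined to what at the end? The product `N#Cc1ccc(-c2ccc[c:5]([C:3]#[N:6])c2)cc1` is a nitrile. Now C5 carries C3, and C3 carries the terminal nitrogen N6, again through a drawn triple bond. No formal charges remain. The chain reads C5, then C3, then N6.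

What else is in the molecule? Two benzene rings are joined by a single bond. On the first ring, C5 stands meta to that link. The second ring bears a cyano group para to the link, and this group is drawn alike on both sides and has no label. The product thus has two cyano groups, one on each ring.

What has to happen at C5? Its two ring neighbours stay, and its third neighbour changes from N6 to C3. No atom enters or leaves, so reactant and product are isomers. The two-atom group stays intact on both sides of the arrow, and its point of attachment passes from the nitrogen end to the carbon end.

How high is the saddle point on this path?

Energies are electronic, at B3LYP-D3(BJ)/def2-SVP; the barrier is counted from the minimum at the reactant end of the path; each number in a solvent rests on single points at the gas-phase geometries and is set against the gas phase; 0.5 kcal/mol or less counts as about the same. The calculation finds a barrier of 42.2 kcal/mol in the gas phase for this exchange of neighbours at C5.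

How far does that figure differ from one setting to the next?

For acetonitrile, the conductor-like model raises the barrier by 0.3 kcal/mol; SMD lowers it by 0.5 kcal/mol: both count as about the same as in the gas phase. For toluene, the conductor-like model raises the barrier by 0.2 kcal/mol; SMD lowers it by 0.3 kcal/mol: both count as about the same as in the gas phase. Acetonitrile and toluene leave the barrier about where the other does, 0.1 kcal/mol apart, both in the conductor-like model.

What do the labelled atoms carry at the saddle point?

Charges are IAO charges. As drawn, C5 is the ring carbon that bears the isocyano group, N6 is that group's nitrogen and C3 its terminal carbon, and at these atoms C5-C3 forms and C5-N6 breaks. Signs aside, the labelled atoms bear about as much charge at the transition state as at the reactant end of the path. In every 100 steps computed alike whose labelled atoms bear about as much charge, signs aside, at the transition state, acetonitrile in the conductor-like model lowers the barrier in 51, raises it in 16 and leaves it about the same in 33: this step belongs to the 33 with about the same barrier; in SMD acetonitrile leaves this step's barrier about the same.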